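Which bonds change in this molecule, and what does each reacting atom bear at the end?

Start with what sits on the reacting atoms in the reaction as drawn: `O=[C:6]1[O:7][CH2:8][C@H:5]1c1ccncc1>>O=[C:6]=[O:7].c1cc([CH:5]=[CH2:8])ccn1`. As drawn, from left to right, this step is a loss of carbon dioxide from a beta-lactone ([2+2] cycloreversion to an alkene).

The reactant has a four-membered ring made of three carbons and one oxygen. C6 is the carbonyl carbon of that ring: it carries a doubly bonded oxygen outside the ring and has single bonds to the ring oxygen O7 and to C5. O7 links C6 to C8, a methylene carbon with two hydrogens. C5 stands between C8 and C6 and carries one hydrogen and a pyridine ring, joined through the ring carbon opposite the pyridine nitrogen. C5 is also the stereocentre of the reactant. The pyridine ring therefore stands directly on a reacting atom, and the carbonyl carbon is that atom's neighbour.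

Two bonds of the four-membered ring break: C5-C6 and C8-O7. They lie on opposite sides of the ring, so the ring comes apart into a piece with two carbons and a piece with one carbon and two oxygens. C5-C8 rises to a double bond, and this makes a vinyl group on the pyridine ring in `[CH2:8]=[CH:5]c1ccncc1`, with one hydrogen on C5 and two on C8. The stereocentre is gone there. O7-C6 rises to a double bond, which leaves C6 with two double bonds to oxygen in `O=C=O`. As drawn, the pyridine ring itself and every bond to hydrogen stay as they were.

The geometries come from B3LYP-D3(BJ)/def2-SVP; the barriers, electronic energies in the gas phase, count from the reactant at its lowest located minimum. Between M06-2X/def2-TZVP and ωB97M-V/def2-TZVP this step's barrier moves by -1.0 kcal/mol: from 43.1 kcal/mol to 42.1 kcal/mol. The 167 steps of its class computed alike show -0.6 kcal/mol in the median for that change, eight of ten between -1.2 kcal/mol and 0.0 kcal/mol: this step lies inside that span. In eight of ten or more of these steps the class's median, added to the barrier at M06-2X/def2-TZVP, gave the barrier at ωB97M-V/def2-TZVP to within 0.6 kcal/mol: on a next step of the class computed alike allow for that much. This step's own sum, 42.5 kcal/mol, misses its barrier at ωB97M-V/def2-TZVP by 0.4 kcal/mol: within the allowance; with nothing added the two barriers lie 1.0 kcal/mol apart; this step is itself among the 167 steps counted.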